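The bonds to be made and broken are named by the labels of the reaction `[H]/N=C(\[C:2](N)=[C:7](O)O)[NH2:9]>>[H]/N=C1\[C-:2](N)[C:7](O)(O)[NH2+:9]1`. In this step a carbon-nitrogen bond forms and a carbon-carbon double bond becomes a single bond; the steps of its class, steps that start from one molecule, taken from a public data set and computed anew, all share this pattern of bonds between the same elements. Membership goes by the changing bonds and by which of them share an atom, not by what else the molecule bears; the largest member has 10 non-hydrogen atoms. The reactant is an open chain built on three carbon atoms: C7, C2 and an unlabelled carbon. C7 carries two hydroxyl groups and stands in a double bond to C2. C2 carries an amino group and is joined by a single bond to the unlabelled carbon. This carbon bears a double bond to an imine nitrogen with its hydrogen, and a single bond to N9, the nitrogen of a second amino group. C7 and N9 stand at the two ends of the chain, with no bond between them in the reactant. C7-N9 forms, and C7-C2 drops to a single bond. No bond breaks in this step. The product is a four-membered ring. Its members are C7, N9, C2 and the carbon of the imine group. C7 now has four single bonds, to its two hydroxyl oxygens, C2 and N9. N9 bears two hydrogens and a formal positive charge, and C2 bears its amino group and a formal negative charge. The two barriers told here count from the minimum at the reactant end of the path; in this class one molecule passes through the saddle point; all at B3LYP-D3(BJ)/def2-SVP in the gas phase, the geometries and harmonic frequencies too. The zero-point energy is the vibrational energy left at absolute zero; the saddle point's share less the starting point's is added to the electronic barrier. The electronic barrier of this step, 52.7 kcal/mol, becomes 51.2 kcal/mol with zero-point energy: the correction amounts to -1.5 kcal/mol. Four in five of 77 counted steps of the class show a correction from -2.7 kcal/mol to -1.3 kcal/mol, median -2.0 kcal/mol; this step's correction lies inside that range. An estimate for a further step of the class: its electronic barrier with 2.0 kcal/mol taken off, give or take 0.7 kcal/mol; at least four counted steps in five bear that out. What the median correction gives here, 50.7 kcal/mol, misses the computed 51.2 kcal/mol by 0.5 kcal/mol: inside the margin.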